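Notes to self, groups first, in `COC(=O)[C:4]1=[CH:9][C@H:2]2[C@H](C(F)(F)C(F)(F)F)C[C@@H:3]1[O:8][C:1]2=O>>COC(=O)[C:4]1=[CH:3]C[C@@H](C(F)(F)C(F)(F)F)[CH:2]=[CH:9]1.O=[C:1]=[O:8]`. The methyl ester group sits on C4, and C4 is doubly bonded to C9, a ring carbon with one hydrogen. C3 carries one hydrogen and the lactone oxygen O8, and it is joined directly to C4. C2 carries one hydrogen and the lactone carbonyl carbon C1; its other neighbours are C9 and the ring carbon bearing the pentafluoroethyl group. That carbon is joined to a methylene, and the methylene is joined to C3. The all-carbon ring has six atoms. C1 and O8 form a second link between C2 and C3, with C1 also carrying a carbonyl oxygen.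

Two bonds break: C2-C1 breaks and C3-O8 breaks. C1 leaves with O8 and its carbonyl oxygen as carbon dioxide, and O8-C1 rises to a double bond. In the ring, C9-C4 drops to a single bond, while C2-C9 rises to a double bond and C4-C3 rises to a double bond. The product is a cyclohexadiene: C2 and C3 are now alkene carbons with one hydrogen each, and the ester group stands on the new double bond at C4.

This reaction's class has a card (the numbers of one class's reactions, counted together), which rests on 57 reactions of our own computing; each is, as drawn, a retro-Diels-Alder loss of carbon dioxide from the bicyclic adduct of a 2-pyrone and an alkene; without exception they start from the adduct of 2-pyrone, methyl 2-pyrone-3-carboxylate or methyl 2-pyrone-5-carboxylate, and a monosubstituted alkene. Energies are electronic energies at ωB97M-V/def2-TZVP//B3LYP-D3(BJ)/def2-SVP in the gas phase; a barrier counts from the minimum at the reactant end of the path. The card's barriers: median 38.5 kcal/mol; eight in ten from 35.9 kcal/mol to 39.8 kcal/mol. The card's test on itself: each member is left out in turn and given the median of the others; the mean absolute error is 1.1 kcal/mol, and 81% of the estimates lie within two kcal/mol. The estimate for this reaction is 38.4 kcal/mol: the median of the members beside it. This reaction's barrier from the calculation itself is 39.0 kcal/mol. That lies inside the span of the card's middle eight tenths. The estimate is 0.6 kcal/mol too low; this miss is smaller than the card's mean error, 1.1 kcal/mol. At the saddle point, the card has C2-C1 between 1.79 Å and 1.84 Å in eight of ten reactions and estimates 1.83 Å; calculated: 1.85 Å; the card has C3-O8 between 2.12 Å and 2.19 Å in eight of ten reactions and estimates 2.14 Å; calculated: 2.12 Å.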